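`O=c1o[cH:6][cH:5][cH:3][cH:7]1.CCOC(=O)/[CH:9]=[CH:8]/C>>CCOC(=O)[C@@H:9]1[C@H:7]2C(=O)O[C@H:6]([CH:5]=[CH:3]2)[C@H:8]1C`

`O=c1o[cH:6][cH:5][cH:3][cH:7]1.CC(C)/[CH:9]=[CH:8]/C>>CC(C)[C@@H:9]1[C@H:7]2C(=O)O[C@H:6]([CH:5]=[CH:3]2)[C@H:8]1C`

As drawn, from left to right, either reaction is a Diels-Alder reaction of a 2-pyrone with an alkene.

Both the ethoxycarbonyl member and the isopropyl member start from the same pyrone, a six-membered ring of five carbons and one oxygen, with a carbonyl group on a carbon beside that oxygen. Its diene runs through C7, C3, C5 and C6: C7 is bonded to the carbonyl carbon and C6 to the ring oxygen. Each partner brings a trans double bond, C9-C8, with a methyl group on C8.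

The same bonds change in both reactions. C7-C9 forms, C6-C8 forms, and no bond breaks as drawn. C9-C8 drops to a single bond, C7-C3 and C5-C6 each drop to a single bond, and C3-C5 rises to a double bond.

One group is changed, and it sits on C9, an atom of the new bond C7-C9. In the ethoxycarbonyl member, C9 carries an ethyl ester, joined through its carbonyl carbon, and the partner is ethyl crotonate. In the isopropyl member, C9 carries an isopropyl group, joined through its central carbon, and the partner is a hydrocarbon.

Each product is a bridged lactone. Its new carbon ring has six members and one double bond. C7 and C6 are the bridgeheads, linked through C3-C5, through C9-C8, and through the carbonyl carbon and oxygen of the lactone.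

The level B3LYP-D3(BJ)/def2-SVP and the gas phase apply to every barrier here; two barriers that lie 1.0 kcal/mol or less apart count as too close to call; both members' barriers are counted from the separated molecules; both kinds of energy rest on the geometries computed at B3LYP-D3(BJ)/def2-SVP, and the harmonic frequencies are computed there too; for the free energies every molecule counts as an ideal gas at 1 atm and 298.15 K; two freely moving molecules have become one body at the saddle point, which trades translation and rotation for vibration, and the free energy counts this trade where the electronic energy does not.

In electronic energy the barrier is 13.9 kcal/mol for the ethoxycarbonyl member and 18.3 kcal/mol for the isopropyl member; the ethoxycarbonyl member's is the lower by 4.4 kcal/mol.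

In free energy the calculation gives 29.3 kcal/mol for the ethoxycarbonyl member and 33.8 kcal/mol for the isopropyl member, a gap of 4.5 kcal/mol with the ethoxycarbonyl member as the lower.

From electronic energy to free energy the ethoxycarbonyl member's barrier moves by +15.4 kcal/mol and the isopropyl member's by +15.5 kcal/mol; the isopropyl member's barrier less the ethoxycarbonyl member's makes a gap of +4.4 kcal/mol before the change and of +4.5 kcal/mol after, a move of 0.1 kcal/mol.

With 183 pairs of 132 reactions of this class counted, a single barrier moves by a median of 15.0 kcal/mol, the gap of a pair by a median of 0.4 kcal/mol, signs left aside; eight of ten gaps stay within 0.7 kcal/mol; of the 132 pairs whose gap is called in electronic energy, the order in free energy is the same in 119, the reverse in 1 and too close to call in 12; this pair is one of those counted.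

For a further pair of this class, what the gap is in electronic energy serves as the estimate in free energy, and eight of ten stay within 0.7 kcal/mol of that; the barriers themselves move at least twice as far: 15.0 kcal/mol in the median against 0.4 kcal/mol; what is counted is what the change of the kind of energy does to a pair's gap, not the error of the harmonic treatment.

With 0.1 kcal/mol, the move of this pair's gap lies within the allowance of 0.7 kcal/mol; the order of the two holds, with the ethoxycarbonyl member the lower in electronic energy as in free energy.

How often such an estimate holds was counted on some computed cases of the class; for further cases it may hold less often.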